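We write `C[CH:5]=O` and `O/[N:8]=[N:1]\O` on the left of the board: the starting structures of the first reaction. On the right go `C=[CH:4][C:6](N)=O` and `N[CH:10]=[O:3]`, the starting structures of the second reaction.

Let us take the left side atom by atom. The structure that holds C5 is acetaldehyde: a methyl group on a carbonyl carbon, and that carbonyl carbon, C5, also carries H5. The other structure is a chain of four heavy atoms, oxygen, nitrogen, nitrogen, oxygen. N1-N8 is a double bond, and each of these nitrogens bears a hydroxyl group.

Now the right side. Acrylamide has a carbonyl carbon, C6, that carries an amino group and a vinyl group, and C4 is the inner carbon of that vinyl group. In formamide C10 carries an amino group and a hydrogen, and C10-O3 is a double bond.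

Where does the left side end? We draw the end point of the first reaction as `C[C:5](=O)[N:8](O)[NH:1]O`. Reading the changes off the drawing, C5-H5 breaks, H5-N1 forms, C5-N8 forms, and N1-N8 drops to a single bond. C5 now bears the methyl group, the carbonyl oxygen and N8. N8 has three single bonds, to C5, to its hydroxyl oxygen and to N1. N1 has three single bonds as well, to N8, to its hydroxyl oxygen and to the former H5. What stands at the end that was missing at the start is an acetyl group on N8 and a hydrogen on N1. The reacting atoms C5, H5, N1 and N8 form a ring of four atoms at the transition state.

The right side ends as `C=[CH:4][CH:10](N)[O:3][C:6](N)=O`, the end point of the second reaction. Here C6-C4 breaks, C4-C10 forms, C6-O3 forms, and C10-O3 drops to a single bond. The vinyl group goes over from C6 to C10, and O3 now links C10 to C6. C6 keeps its amino group and its carbonyl oxygen and takes on O3, which gives a carbamate group. C10 ends with four single bonds, to its hydrogen, to its amino group, to O3 and to C4. The double bond of the vinyl group stays as drawn. The reacting atoms C4, C6, C10 and O3 also form a ring of four atoms at the transition state.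

Now we lay the two drawings over each other. In each of them two bonds form, one bond breaks, and one double bond drops to a single bond. In each, a carbonyl carbon gives up a substituent and takes on one atom of a double bond in the other structure, and the substituent it gave up lands on the other end of that double bond. In each, the carbonyl group itself stays as drawn. The drawings part on what travels: a hydrogen on the left, a vinyl group on the right. They part on the double bond that opens as well: nitrogen to nitrogen on the left, carbon to oxygen on the right. The carbonyl carbon starts as an aldehyde carbon on the left and as an amide carbon on the right.

With the two drawings next to each other, in the first reaction a hydrogen is among the atoms whose bonds form or break, in the second reaction none is; both start from two molecules and end as one; the two are paired because their electronic barriers lie within 5.0 kcal/mol, their heavy atoms within three, they share no molecule and are not of one class.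

On the left the hydrogens stand on the methyl carbon, on C5 and on the oxygens of the hydroxyl groups. On the right they stand on the vinyl carbons, on C10 and on the nitrogens of the amino groups. C4 and C10 keep their hydrogens from start to end.

Each barrier is counted from the separated molecules; all stand at ωB97M-V/def2-TZVP on geometries from B3LYP-D3(BJ)/def2-SVP in the gas phase. Temperature 298.15 K; zero-point and thermal terms from a frequency calculation at B3LYP-D3(BJ)/def2-SVP.

The first reaction's barrier in kcal/mol: electronic energy 73.6; with zero-point energy 72.7; enthalpy 71.6; free energy (harmonic, 1 atm) 84.8; free energy (low modes after Grimme, 1 M) 83.1. For the second reaction, in kcal/mol: 75.6 in electronic energy, 76.1 with zero-point energy, 75.0 as an enthalpy, 89.1 as a free energy (harmonic, 1 atm), 87.2 as a free energy (low modes after Grimme, 1 M).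

From 1 atm to 1 M both free-energy barriers fall by 1.9 kcal/mol at 298.15 K (RT ln 24.46): in each reaction two molecules become one saddle point. The low modes' treatment after Grimme moves the first reaction's barrier by +0.2 and the second's by 0.0 kcal/mol in the last step, apart from the standard state.

In electronic energy the second reaction's barrier is the higher by 2.0 kcal/mol, in free energy (low modes after Grimme, 1 M) by 4.1 kcal/mol: the gap has grown by 2.1 kcal/mol. Zero-point energy gives -1.4, the step to enthalpy 0.0, the step to free energy -0.9 and the last step +0.2 kcal/mol to the first reaction's barrier less the second's; a plus raises the first reaction's barrier against the second's. Of the four steps zero-point energy moves the gap most; in 57 of every 100 pairs of this kind (a hydrogen at the changing bonds in one reaction alone; both from two molecules to one) chosen as this one is, computed alike, in which one step leads at all, the same step leads. With zero-point energy the first reaction's barrier changes by -0.9 and the second reaction's by +0.5 kcal/mol: the lower step is the first reaction's.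

On the left of the board C5-H5 is the bond between the carbonyl carbon of acetaldehyde and the hydrogen it carries. Before anything changes the first reaction has six bonds to hydrogen as drawn, the second eight. Above 2,500 cm-1 the first reaction has six modes in the two separate molecules and five at the saddle point, the second eight and eight; in both the first count equals the number of bonds to hydrogen atoms; in the first reaction one bond to hydrogen breaks, C5-H5, and one such mode is missing at the saddle point; in the second reaction none breaks and none is missing. The modes above 2,500 cm-1 move the first reaction's barrier by -4.9 and the second's by -0.3 kcal/mol: the first reaction's part is the lower; all other modes together move the first's by +4.0 and the second's by +0.8 kcal/mol. In this pair, as in 67 of 100 of its kind, the lower zero-point step is that of the reaction with a hydrogen among the atoms whose bonds form or break; here every pair of the kind is counted, whichever step leads, and only the two zero-point steps are compared. The modes above 2,500 cm-1 are the stretches of the bonds to hydrogen; in the first reaction the hydrogen whose bond breaks has no such stretch at the saddle point, and that stretch's zero-point energy comes off the barrier; the modes above 2,500 cm-1 put 4.6 kcal/mol between the two zero-point steps, and all other modes together close 3.2 kcal/mol of that gap again.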